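How far can the median barrier of a class stand in for the barrier of one of its members? The test case is the ring opening `CO[CH:9]1[N:3](C)[C:6](=O)[CH2:7]1>>C[N:3]=[C:6]=O.CO[CH:9]=[CH2:7]`. The reactant `CO[CH:9]1[N:3](C)[C:6](=O)[CH2:7]1` is drawn as a ring of four atoms: N3, C6, C7 and C9. N3 bears a methyl group, C6 bears the doubly bonded oxygen, C7 is a methylene, and C9 bears a methoxy group. The products are `C[N:3]=[C:6]=O` and `[CH2:7]=[CH:9]OC`. To reach them from the drawing, two opposite ring bonds must go: C7-C6 breaks and C9-N3 breaks. The two ring bonds that remain become multiple bonds in the drawn products: C9-C7 rises to a double bond, and N3-C6 rises to a double bond. The reacting atoms form a ring of four atoms at the saddle point.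

By what is this reaction sorted with others, and over which reactions are the statistics counted? The members of the class share this much: C7-C6 and C9-N3 break, and C9-C7 and N3-C6 change their bond order, from one reactant molecule, in the RGD1 data set, computed anew at B3LYP-D3(BJ)/def2-SVP. Nothing else is shared by rule. The numbers of the class are counted over the 40 reactions of this class from the RGD1 data set that we have computed anew, each with a path of our own that joins its two ends.

An energy needs its convention: barriers are counted from the minimum at the reactant end of the path; unless something else is named they are given in electronic energy, in the gas phase, at ωB97M-V/def2-TZVP//B3LYP-D3(BJ)/def2-SVP. How close does such a card come when it is tried on its own members? The test yields a mean absolute error of 11.5 kcal/mol for the card's own estimate of the barrier in electronic energy (the median of the other members), each member left out in turn. The anchor itself is a median barrier of the class of 51.0 kcal/mol in electronic energy above the minimum at the reactant end of the path, and beside it stands a median reaction energy of the class of 22.0 kcal/mol in electronic energy. What does the card then say for the present ring opening? Here the class card's estimate of 51.8 kcal/mol for the barrier in electronic energy above the minimum at the reactant end of the path at ωB97M-V/def2-TZVP//B3LYP-D3(BJ)/def2-SVP in the gas phase, made without this reaction, came out 5.3 kcal/mol too high. The path computed for this molecule has a 46.5 kcal/mol barrier in electronic energy above the minimum at the reactant end of the path at ωB97M-V/def2-TZVP//B3LYP-D3(BJ)/def2-SVP in the gas phase. Its two ends are separated by a reaction energy of 14.8 kcal/mol in electronic energy between the minima at the two ends of the path at ωB97M-V/def2-TZVP//B3LYP-D3(BJ)/def2-SVP in the gas phase.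

The same question can be put to the geometry of the saddle point. How long are the two breaking bonds there? For the carbon-carbon bond the statistics give a median C7-C6 length of 1.87 Å at the transition states of the class and a 10th-percentile C7-C6 length of 1.69 Å. For the carbon-nitrogen bond they give a median C9-N3 length of 2.20 Å and a 90th-percentile C9-N3 length of 2.51 Å. Carried over to this reaction, the class card's estimate of 1.89 Å for C7-C6 at the transition state, made without this reaction, came out 0.17 Å too long. For the other bond, the class card's estimate of 2.14 Å for C9-N3 at the transition state, made without this reaction, came out 0.41 Å too short. The optimised saddle point of this reaction has lengths of 1.72 Å for C7-C6 and 2.55 Å for C9-N3 at the transition state. Lengths of bonds between different elements do not by themselves tell which bond has changed further, and a second measure is needed; by bond order is meant the Wiberg bond order in the IAO basis, at B3LYP-D3(BJ)/def2-SVP. Which of the two breaking bonds has come further at the saddle point? On that measure, at the transition state, C9-N3 is further along than C7-C6. Where along the path does the saddle point lie? In the calculation, the transition state is late.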